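As drawn, the reaction is `[CH2:3]=[NH+:8][CH2-:5].CC(C)[C:2]1=[CH:4]CCC1>>CC(C)[C@:2]12CCC[C@H:4]1[CH2:5][NH:8][CH2:3]2`. On the alkene, C2 carries an isopropyl group and a ring methylene, and C4 carries one hydrogen and a ring methylene. The dipole has two unsubstituted methylene ends, C3 and C5, on either side of N8. N8 bears one hydrogen and the formal positive charge, and C5 bears the formal negative charge. Two bonds form, C3-C2 and C5-C4, and a new ring of five atoms closes onto the existing five-membered ring. C3-N8 and C2-C4 each drop to a single bond.

The step drawn here, read from left to right, is a 1,3-dipolar cycloaddition of an azomethine ylide to an alkene. The group on the reacting carbon of the ring sits under the dipole's middle atom, and the ring that holds the reacting double bond points away from that atom.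

The forecaster reasoned that a dipole with no stabilizing substituents would be very reactive and would need no activated alkene. It expected a plain alkyl-substituted alkene to serve the main orbital interaction only moderately well. The forecaster argued that the isopropyl group at C2 would put the barrier above that of a bare terminal alkene. The forecaster judged that two carbon-carbon single bonds and a neutral ring would replace the charge-separated dipole and the alkene pi bond, so the reaction energy should be strongly negative. It expected the new quaternary centre to trim this only slightly.

For all that comes next, energies are given in electronic energy at ωB97M-V/def2-TZVP//B3LYP-D3(BJ)/def2-SVP in the gas phase and a barrier is counted from the separated molecules, unless something else is named. Bare electronic energy stands at the start of the series, and here the calculation finds a barrier that comes to 3.0 kcal/mol above the separated molecules, in electronic energy at ωB97M-V/def2-TZVP//B3LYP-D3(BJ)/def2-SVP in the gas phase. The blind forecast of 12.0 kcal/mol for the barrier in electronic energy above the separated molecules at ωB97M-V/def2-TZVP//B3LYP-D3(BJ)/def2-SVP in the gas phase proved 9.0 kcal/mol too high.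

The same saddle point can be quoted in other kinds of energy. Zero-point energy is the next term, with a barrier that comes to 4.8 kcal/mol above the separated molecules, in electronic energy with zero-point energy at ωB97M-V/def2-TZVP//B3LYP-D3(BJ)/def2-SVP in the gas phase. Enthalpy then shows a barrier that comes to 3.9 kcal/mol above the separated molecules, in enthalpy at ωB97M-V/def2-TZVP//B3LYP-D3(BJ)/def2-SVP in the gas phase. Free energy brings a barrier that comes to 17.2 kcal/mol above the separated molecules, in free energy (harmonic, 1 atm) at ωB97M-V/def2-TZVP//B3LYP-D3(BJ)/def2-SVP in the gas phase. The treatment of low modes gives a barrier that comes to 17.4 kcal/mol above the separated molecules, in free energy (low modes after Grimme, 1 atm) at ωB97M-V/def2-TZVP//B3LYP-D3(BJ)/def2-SVP in the gas phase.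

For dissolved species, the standard state of a free energy is the fixed concentration at which each species is counted, in place of a fixed gas pressure. That choice yields a barrier that comes to 15.3 kcal/mol above the separated molecules, in free energy (harmonic, 1 M) at ωB97M-V/def2-TZVP//B3LYP-D3(BJ)/def2-SVP in the gas phase. With the low-mode treatment it yields a barrier that comes to 15.5 kcal/mol above the separated molecules, in free energy (low modes after Grimme, 1 M) at ωB97M-V/def2-TZVP//B3LYP-D3(BJ)/def2-SVP in the gas phase.

The other starting point of the count is the complex that the two partners form. From there the saddle point has a barrier that comes to 5.8 kcal/mol above the complex of the two partners, in electronic energy at ωB97M-V/def2-TZVP//B3LYP-D3(BJ)/def2-SVP in the gas phase. The free-energy counterpart is a barrier that comes to 11.5 kcal/mol above the complex of the two partners, in free energy (harmonic, 1 atm) at ωB97M-V/def2-TZVP//B3LYP-D3(BJ)/def2-SVP in the gas phase. The two zeros can also be compared directly. Counted from the complex of the two partners the barrier in electronic energy at B3LYP-D3(BJ)/def2-SVP in the gas phase is 4.1 kcal/mol higher than counted from the separated molecules. One caution: in a basis of this size each partner borrows the other's basis functions once the two are close, which lowers the complex and the transition state by a few kcal/mol against the separated molecules (basis-set superposition).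

The path runs on to the bicyclic product. The step has a reaction energy that comes to -68.5 kcal/mol between the minima at the two ends of the path, in electronic energy at ωB97M-V/def2-TZVP//B3LYP-D3(BJ)/def2-SVP in the gas phase. The two sides also show a reaction energy that comes to -71.9 kcal/mol between the separate, relaxed molecules of the two sides, in electronic energy at ωB97M-V/def2-TZVP//B3LYP-D3(BJ)/def2-SVP in the gas phase. On the energy of the whole step, the blind forecast of -61.0 kcal/mol for the reaction energy in electronic energy between the separate, relaxed molecules of the two sides at ωB97M-V/def2-TZVP//B3LYP-D3(BJ)/def2-SVP in the gas phase proved 10.9 kcal/mol too high.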